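`C[C:2]#[N+:7][C-:1](c1cccc(C#N)c1)[CH:9]=[C:5](C)[CH3:8]`

Start at C2. It is the nitrile carbon of the ylide: it carries a methyl group and a triple bond to N7, and as drawn it has no hydrogen. N7 bears the formal positive charge. Its other neighbour, C1, bears the formal negative charge and two substituents: a phenyl ring with a cyano group meta to C1, and the vinyl carbon C9. C9 carries one hydrogen and a double bond to C5. C5 in turn holds two methyl groups, and one of these, C8, holds H8. Read along the chain, C2, N7, C1, C9, C5 and C8 make six heavy atoms, with C8 at one end and C2 at the other.

The reaction as drawn is `C[C:2]#[N+:7][C-:1](c1cccc(C#N)c1)[CH:9]=[C:5](C)[CH3:8]>>C/[CH:2]=[N:7]/[C:1](c1cccc(C#N)c1)=[CH:9]\[C:5](C)=[CH2:8]`. As drawn, from left to right, this step is a [1,6] shift of hydrogen from a methyl group, cis to the dipole on the far carbon of the vinyl group, to the nitrile carbon of a C-vinyl nitrile ylide, giving a 2-azatriene.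

The drawing settles which bonds must change. H8 moves from C8 to C2: H8-C8 breaks and H8-C2 forms. In the same step, C8-C5 rises to a double bond, C5-C9 drops to a single bond and C9-C1 rises to a double bond. The structure on the right carries no formal charges, and C2 there holds a methyl group, the former H8 and a double bond to N7. What the drawing leaves open is the path between the two structures and its height. What follows is electronic energy at B3LYP-D3(BJ)/def2-SVP in the gas phase, with each barrier counted from the minimum at the reactant end of the path, wherever nothing else is named. Charges are IAO charges and bond orders are Wiberg bond orders in the IAO basis.

Where do the two bonds at H8 stand on the climb from the reactant end? At 50% of the stretch of the path in which the bonds change, the electronic energy at B3LYP-D3(BJ)/def2-SVP in the gas phase is 10.4 kcal/mol above the minimum at the reactant end of the path, with H8-C2 at 1.52 Å (bond order 0.29), H8-C8 at 1.23 Å (0.64).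

Where does the transition state lie? The transition state lies at 54% of the stretch of the path in which the bonds change. And what of the bond changes themselves at that saddle point? Judged by how far the bond changes have come at the transition state, 43% on average (under 40% early, over 60% late), the transition state is central; the per cent of the stretch says where it lies on the way, which is another measure.

How high is the saddle point? The calculation finds a barrier of 10.8 kcal/mol at B3LYP-D3(BJ)/def2-SVP in the gas phase, in electronic energy, above the minimum at the reactant end of the path. Beside it stands a barrier of 14.2 kcal/mol at ωB97M-V/def2-TZVP//B3LYP-D3(BJ)/def2-SVP in the gas phase, in electronic energy, above the minimum at the reactant end of the path.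

The path has a single stage. Where do H8-C2 and H8-C8 stand toward the close of the stretch, with C2 now holding the former H8? At 95% of the stretch of the path in which the bonds change, the electronic energy at B3LYP-D3(BJ)/def2-SVP in the gas phase is 4.0 kcal/mol below the minimum at the reactant end of the path, with H8-C2 at 1.10 Å (bond order 0.86), H8-C8 at 1.98 Å (0.05). At 95% of that stretch the path is not yet at its end: the energy there lies 11.7 kcal/mol above the minimum at the product end of the path. The calculation gives a -15.7 kcal/mol reaction energy at B3LYP-D3(BJ)/def2-SVP in the gas phase, in electronic energy, between the minima at the two ends of the path.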